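The step under discussion is drawn as `CC[C:2](=O)[O:9]/[CH:3]=[N:5]/c1cccc(Cl)c1>>CC[C:2](=O)[N:5](c1cccc(Cl)c1)[CH:3]=[O:9]`. On the left, C2 is a carbonyl carbon that carries an ethyl group and is joined through O9 to C3. C3 bears one hydrogen and a double bond to N5, and N5 carries an aromatic ring with a chlorine atom meta to the nitrogen. The atoms C2, O9, C3 and N5 make up an open chain, with the carbonyl carbon at one end and the nitrogen at the other. On the right, N5 bears three groups: the aromatic ring, the acyl group that contains C2, and a formyl group made up of C3 and O9. Reading across the arrow, the bond N5-C2 forms and O9-C2 breaks, C3-O9 rises to a double bond, and C3-N5 drops to a single bond.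

The step drawn here, read from left to right, is a Mumm rearrangement.

The saddle point and the minima on both sides were optimised at B3LYP-D3(BJ)/def2-SVP, and each other level discussed here is a single point on those geometries. Two matters stay open. How high is the barrier for this step, and how much does that number differ from one level to the next? And what is the reaction energy at each of these levels?

The setting, unless another is named: electronic energy, B3LYP-D3(BJ)/def2-SVP, the gas phase, with a barrier measured from the reactant at its lowest located minimum. The shifts come ahead of the barriers themselves, one level at a time. With a change of basis set alone, going from B3LYP-D3(BJ)/def2-SVP to B3LYP-D3(BJ)/6-31G(d)//B3LYP-D3(BJ)/def2-SVP, in electronic energy in the gas phase, moves the barrier, counted from the reactant at its lowest located minimum, by 0.4 kcal/mol: the two values count as about the same. With a change of functional on the same basis set, going from B3LYP-D3(BJ)/def2-SVP to PBE0-D3(BJ)/def2-SVP//B3LYP-D3(BJ)/def2-SVP, in electronic energy in the gas phase, moves the barrier, counted from the reactant at its lowest located minimum, by 0.6 kcal/mol: the two values count as about the same. The third level differs in both functional and basis set, and going from B3LYP-D3(BJ)/def2-SVP to M06-2X/6-311+G(d,p)//B3LYP-D3(BJ)/def2-SVP, in electronic energy in the gas phase, raises the barrier, counted from the reactant at its lowest located minimum, by 4.3 kcal/mol. The fourth level also differs in both, and going from B3LYP-D3(BJ)/def2-SVP to ωB97X-D/def2-TZVP//B3LYP-D3(BJ)/def2-SVP, in electronic energy in the gas phase, raises the barrier, counted from the reactant at its lowest located minimum, by 2.4 kcal/mol.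

Now the barriers, in the same sequence. The optimisation level itself provides the reference, a 21.9 kcal/mol barrier in electronic energy above the reactant at its lowest located minimum at B3LYP-D3(BJ)/def2-SVP in the gas phase. The first single point yields a 21.5 kcal/mol barrier in electronic energy above the reactant at its lowest located minimum at B3LYP-D3(BJ)/6-31G(d)//B3LYP-D3(BJ)/def2-SVP in the gas phase. Next comes a 22.5 kcal/mol barrier in electronic energy above the reactant at its lowest located minimum at PBE0-D3(BJ)/def2-SVP//B3LYP-D3(BJ)/def2-SVP in the gas phase. The third single point brings a 26.2 kcal/mol barrier in electronic energy above the reactant at its lowest located minimum at M06-2X/6-311+G(d,p)//B3LYP-D3(BJ)/def2-SVP in the gas phase. The fourth yields a 24.3 kcal/mol barrier in electronic energy above the reactant at its lowest located minimum at ωB97X-D/def2-TZVP//B3LYP-D3(BJ)/def2-SVP in the gas phase.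

The product side remains, taken from the same two minima. The calculation arrives at a reaction energy that comes to -13.1 kcal/mol in electronic energy between the reactant and the product, each at its lowest located minimum at B3LYP-D3(BJ)/def2-SVP in the gas phase. The first single point yields a reaction energy that comes to -11.7 kcal/mol in electronic energy between the reactant and the product, each at its lowest located minimum at B3LYP-D3(BJ)/6-31G(d)//B3LYP-D3(BJ)/def2-SVP in the gas phase. Next comes a reaction energy that comes to -13.7 kcal/mol in electronic energy between the reactant and the product, each at its lowest located minimum at PBE0-D3(BJ)/def2-SVP//B3LYP-D3(BJ)/def2-SVP in the gas phase. The third single point brings a reaction energy that comes to -11.6 kcal/mol in electronic energy between the reactant and the product, each at its lowest located minimum at M06-2X/6-311+G(d,p)//B3LYP-D3(BJ)/def2-SVP in the gas phase. The fourth yields a reaction energy that comes to -12.3 kcal/mol in electronic energy between the reactant and the product, each at its lowest located minimum at ωB97X-D/def2-TZVP//B3LYP-D3(BJ)/def2-SVP in the gas phase.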